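Looking at the two molecules on the board, the forecaster thought at once of a double hydrogen transfer running around a single cyclic arrangement. Let us fix the names before we go on: partner A is `C[CH2:1][CH3:5]`, which bears C1, C5, H1 and H5, and partner B is `C[C:8]#[N:4]`, which bears N4 and C8. The drawn structures tell us what has to happen. C1-H1 breaks and C5-H5 breaks on the three-carbon chain. H1-C8 forms and H5-N4 forms across the cyano group. The reacting atoms C1, H1, C8, N4, H5 and C5 close a ring of six.

How did the forecaster go on from there? The forecaster reasoned that the carbon-hydrogen bonds of an unactivated alkane should be strong and unpolarized. It thought that the triple bond of the cyano group would be reluctant to accept hydrogen at both ends at once. The forecaster assumed that the methyl group on C8 would bring no electronic help. The forecaster judged that making the alkene should cost more than the hydrogenation of the cyano group would return. The forecaster concluded that the transition state should therefore lie toward the product side, and that the barrier should be beyond what ordinary polar chemistry asks.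

For the hydrogen that travels from C5 to N4 the forecaster argued from that same expectation. The old bond to carbon should already be stretched a good deal, it reasoned, and the new bond to nitrogen should already be rather short.

Now we turn to what the calculation gives, and we begin with geometry. The saddle point shows lengths of 1.29 Å for H1-C8 and 1.33 Å for H5-N4 and 1.46 Å for C1-H1 and 1.34 Å for C5-H5 at the transition state. For reference, the calculation has C5-H5 at 1.10 Å at the reactant end of the path, and it has H5-N4 at 1.03 Å at the product end of the path. The motion across the saddle point comes with a single imaginary frequency of 1544i cm-1. Within that mode, C5-H5 makes up 34% of the stretching of the four forming and breaking bonds in the imaginary mode, and H5-N4 makes up 34% of the stretching of the four forming and breaking bonds in the imaginary mode.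

How far have the bonds come? A word on definitions is needed here: charges are IAO charges and bond orders are Wiberg bond orders in the IAO basis, at B3LYP-D3(BJ)/def2-SVP. On the hydrogen that goes to carbon, C1-H1 stands at 59% of its change in bond order at the transition state, and H1-C8 stands at 59% of its change in bond order. On the hydrogen that goes to nitrogen, C5-H5 stands at 51% of its change in bond order, and H5-N4 stands at 49% of its change in bond order. Over the whole ring, on average the four forming and breaking bonds stand at 54% of their change in bond order. The calculation also gives a synchronicity of 0.95 at the transition state, and along the path the bonds change in one stage. As for the flow of electrons between the two molecules, partner A has given up 0.18 e of charge at the transition state.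

Then the energies, and we need the convention on the board before we write any of them: barriers are counted from the complex of the two partners; unless something else is named they are given in electronic energy, in the gas phase, at ωB97M-V/def2-TZVP//B3LYP-D3(BJ)/def2-SVP. For the ends of the path the calculation gives a reaction energy of 21.7 kcal/mol in electronic energy between the minima at the two ends of the path at ωB97M-V/def2-TZVP//B3LYP-D3(BJ)/def2-SVP in the gas phase. For the climb to the saddle point it gives a barrier of 61.3 kcal/mol in electronic energy above the complex of the two partners at ωB97M-V/def2-TZVP//B3LYP-D3(BJ)/def2-SVP in the gas phase.

That leaves us to go through the guesses one at a time. On the height of the climb, the blind forecast of 70.0 kcal/mol for the barrier in electronic energy above the complex of the two partners at ωB97M-V/def2-TZVP//B3LYP-D3(BJ)/def2-SVP in the gas phase came out 8.7 kcal/mol too high. On where the saddle point sits along the path, the blind forecast that the transition state would be late does not hold: the transition state is central. On the bond to carbon that the travelling hydrogen leaves, the blind forecast of 1.42 Å for C5-H5 at the transition state came out 0.08 Å too long, which counts as a hit. On the bond to nitrogen that it makes, the forecast of 1.28 Å for H5-N4 came out 0.05 Å too short, which counts as a hit.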